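Made and broken in `CC(C)O[C:4](/[CH:1]=[CH:9]\[CH:5]=[CH2:8])=[C:3]=O>>CC(C)O[C:4]1=[CH:1][CH:9]=[CH:5][CH2:8][C:3]1=O`: C3-C8 is the one bond that forms, and no bond breaks outright. The step drawn here, read from left to right, is a six-electron ring closure of a dienylketene to a cyclohexa-2,4-dienone. Notes on the left side: this is an open-chain ketene, with C3 as the central ketene carbon, double-bonded to oxygen and to C4. C4 carries the isopropoxy group through its oxygen, and its remaining bond, a single one, runs to C1. From there the chain is a conjugated diene: C1-C9 and C5-C8 are its two double bonds, C9-C5 is the single bond linking them, and C8 is a terminal methylene. Right side: a cyclic ketone built on a six-membered carbon ring. New here is C3-C8, which ties the methylene end to the ketene carbon. C3 is now a carbonyl carbon with C4 and C8 as its carbon neighbours, and C8 is the one saturated ring carbon, with two hydrogens, sitting between C3 and C5. Gone are the drawn double bonds C3-C4, C1-C9 and C5-C8: each drops to a single bond. C4-C1 and C9-C5 each rise to a double bond, which puts the isopropoxy oxygen on a ring alkene carbon right next to the carbonyl. The energies are electronic, in the gas phase; by reaction energy is meant the difference between the reactant and the product, each at its lowest located minimum; the geometries come from B3LYP-D3(BJ)/def2-SVP and stay the same at both levels. This step's reaction energy is -34.7 kcal/mol at M06-2X/def2-TZVP and -36.7 kcal/mol at ωB97M-V/def2-TZVP, a shift of -2.0 kcal/mol. In this class, with 127 steps counted, the median shift is -2.3 kcal/mol and eight of ten fall between -3.1 kcal/mol and -1.8 kcal/mol; among those counted, this step lies inside that span. Given a further step of the class, the estimate of the reaction energy at ωB97M-V/def2-TZVP is the value at M06-2X/def2-TZVP less 2.3 kcal/mol, give or take 0.8 kcal/mol, as far as that span reaches from the median; that margin is on the change of level alone. On this step: -34.7 kcal/mol less 2.3 kcal/mol gives -37.0 kcal/mol, against -36.7 kcal/mol at ωB97M-V/def2-TZVP; the difference, 0.3 kcal/mol, is inside the margin.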